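The cyanomethyl member is drawn as `C/[N+:2]([CH2-:6])=[CH:1]\[C:9](C)=[O:4].N#CC[C:8]#[CH:7]>>C[N:2]1[CH2:6][C:8](CC#N)=[CH:7][C@@H:1]1[C:9](C)=[O:4]`, and the 4-pyridyl member as `C/[N+:2]([CH2-:6])=[CH:1]\[C:9](C)=O.c1cc([C:8]#[CH:7])ccn1>>C[N:2]1[CH2:6][C:8](c2ccncc2)=[CH:7][C@@H:1]1[C:9](C)=O`. Taken from left to right as drawn, the one reaction is a 1,3-dipolar cycloaddition of an azomethine ylide to an alkyne and so is the other.

The single change between the two reactions is the group on C8: a cyanomethyl group in the cyanomethyl member, a 4-pyridyl group in the 4-pyridyl member. On the left-hand side of each reaction stand two molecules. One is the same azomethine ylide in both members: N2 carries a methyl group and a formal positive charge, C6 is a methylene end with a formal negative charge, and C1, double-bonded to N2, bears an acetyl group through C9. The other is a terminal alkyne, with hydrogen on C7 and the varied group on C8. On the right-hand side of each reaction stands one molecule. It holds a five-membered ring with one nitrogen. In both members that ring is closed by two new bonds, C1-C7 and C6-C8, and the formal charges are gone. C7-C8 is a triple bond on the left-hand side and a double bond on the right-hand side; the carbon-nitrogen double bond of the ylide is a single bond there. No pair of atoms bonded on the left-hand side is unbonded on the right-hand side. The varied group stands directly on C8, an atom whose bonds change: on an alkyne carbon on the left-hand side, on the ring carbon joined to C6 and C7 on the right-hand side. In the cyanomethyl member a methylene carbon joins C8 to the cyano group, and the cyano group stands one atom away from C8. In the 4-pyridyl member C8 is bonded to a carbon of the pyridine ring, opposite the ring nitrogen.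

The four numbers rest on the structures optimised at B3LYP-D3(BJ)/def2-SVP; only the level changes; the reaction energies stay electronic and in the gas phase; lower means further towards the negative; at 1.0 kcal/mol or less apart, two reaction energies are too close to call; either member's reaction energy is a difference between the separate, relaxed molecules of the two sides: right-hand side less left-hand side. At B3LYP/def2-SVP, -66.5 kcal/mol is computed as the reaction energy of the cyanomethyl member, -63.8 kcal/mol as that of the 4-pyridyl member: a difference of 2.7 kcal/mol, and the cyanomethyl member lies lower. At B3LYP-D3(BJ)/def2-SVP the reaction energy of the cyanomethyl member is -73.9 kcal/mol and that of the 4-pyridyl member -71.8 kcal/mol: the cyanomethyl member is lower in reaction energy by 2.1 kcal/mol. Run the 4-pyridyl member's reaction forwards and the cyanomethyl member's backwards, on paper: the energy of that exchange is the 4-pyridyl member's reaction energy less the cyanomethyl member's. Between B3LYP/def2-SVP and B3LYP-D3(BJ)/def2-SVP the shifts in reaction energy are -7.4 kcal/mol for the cyanomethyl member, -8.0 kcal/mol for the 4-pyridyl member; the difference reads +2.7 kcal/mol at B3LYP/def2-SVP and +2.1 kcal/mol at B3LYP-D3(BJ)/def2-SVP and so changes by 0.6 kcal/mol. For this class the count runs over 545 pairs, which draw on 374 reactions: a pair's difference changes by a median of 0.6 kcal/mol, against 7.2 kcal/mol for a reaction energy alone, both as sizes; in eight pairs out of ten the change is 1.1 kcal/mol or less; ranking is possible at B3LYP/def2-SVP for 483 pairs: at B3LYP-D3(BJ)/def2-SVP the ranking comes out the same in 462, opposite in none, too close to call in 21; this pair was itself counted. Looking ahead to the next pair of this class, the difference at B3LYP/def2-SVP serves as the estimate at B3LYP-D3(BJ)/def2-SVP, to within 1.1 kcal/mol eight times out of ten; in 462 of the 483 ranked pairs the lower member stays the same; for a single reaction energy the median shift is 7.2 kcal/mol, two times the difference's 0.6 kcal/mol or more; the accuracy of either level is not what these counts test. In this pair the difference changes by 0.6 kcal/mol, within the rule's 1.1 kcal/mol; the ranking is the same both times: the cyanomethyl member lies lower at B3LYP/def2-SVP and at B3LYP-D3(BJ)/def2-SVP.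

How often such an estimate holds was counted on some computed cases of the class; for further cases it may hold less often.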